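The ring of atoms in which the bonds change belongs to the saddle point of this reaction: `Fc1cc(F)cc([C@@H:2]([CH2:7][CH:6]=[CH2:4])[CH:9]=[CH2:1])c1>>Fc1cc(F)cc(/[CH:2]=[CH:9]\[CH2:1][CH2:4][CH:6]=[CH2:7])c1`. At that saddle point the six reacting atoms C1, C9, C2, C7, C6 and C4 form a ring in a chair shape.

How are these atoms joined in the reactant? As drawn they are an open chain with C1 and C4 as its two methylene ends. C1 and C9 share a double bond, C9 is singly bonded to C2, C2 to C7, C7 to C6, and C6 and C4 share the other double bond. C2 also bears one hydrogen and a phenyl group with two fluorine atoms, each meta to the carbon joined to C2. With four different groups on it, C2 is a stereocentre.

Which bonds must form and which must break? Comparing the two sides of the reaction, one bond forms and one breaks. C4-C1 forms between the two methylene ends. C7-C2 breaks in the middle of the chain.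

What becomes of the double bonds? C6-C7 rises to a double bond, and C2-C9 rises to a double bond. C4-C6 drops to a single bond, and C9-C1 drops to a single bond. No atom enters or leaves, and the product is an isomer of the reactant.

What does the product look like as drawn? It is an open chain again. C2 and C9 share a double bond, C9 is singly bonded to C1, C1 to C4, C4 to C6, and C6 and C7 share the other double bond, with C7 as the methylene end. The phenyl group stays on C2, and the drawn double bond has this group and C1 on the same side. The product has no stereocentre.

How high is the barrier of this step?

No structure was relaxed in a solvent: each number there rests on single points at the gas-phase geometries and is set against the gas phase; energies are electronic, at B3LYP-D3(BJ)/def2-SVP, the barrier counted from the minimum at the reactant end of the path; 0.5 kcal/mol or less counts as about the same. The calculation finds a barrier of 31.2 kcal/mol in the gas phase.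

The conductor-like model lowers the barrier by 0.2 kcal/mol in acetonitrile and lowers it by 0.1 kcal/mol in toluene: both count as about the same as in the gas phase. SMD lowers the barrier by 0.6 kcal/mol in acetonitrile and lowers it by 0.5 kcal/mol in toluene: the second counts as about the same as in the gas phase. Which of the two continuum models is used, the conductor-like one or SMD, moves the barrier by no more than 0.5 kcal/mol for either solvent.

The charges are IAO charges. The labelled atoms are the six chain carbons as drawn, C1, C2, C4, C6, C7 and C9, and the bonds that change at them are C4-C1, C7-C2, C6-C7, C2-C9, C4-C6 and C9-C1. Signs aside, the labelled atoms bear about as much charge at the transition state as at the reactant end of the path. In every 100 steps computed alike whose labelled atoms bear about as much charge, signs aside, at the transition state, acetonitrile in the conductor-like model lowers the barrier in 48, raises it in 17 and leaves it about the same in 35: this step belongs to the 35 with about the same barrier; in SMD acetonitrile lowers this step's barrier. This step's gas-phase barrier is better taken from ωB97M-V/def2-TZVP, which on the same geometries gives 38.3 kcal/mol.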